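Here is the step on the board, and we take our time with it: `O=[S:2]1(=O)[CH2:10][CH:5]=[CH:9][CH:4]=[C:7](c2cccc(Cl)c2)[CH2:3]1>>O=[S:2]=O.Clc1cccc([C:7](/[CH:4]=[CH:9]\[CH:5]=[CH2:10])=[CH2:3])c1`.

The forecaster pictured one concerted event, with C10-S2 and C3-S2 breaking in the same motion. As drawn, from left to right, this step is a cheletropic loss of sulfur dioxide from a 2,7-dihydrothiepine 1,1-dioxide to a hexa-1,3,5-triene whose middle double bond is cis along the chain.

Let us read the drawing slowly before we follow that reasoning any further. The ring on the left has seven atoms, and one of them is sulfur. S2 carries two oxygens and is bonded to the methylene carbons C10 and C3. C5-C9 and C4-C7 are drawn double, C7 carries the chloroaryl group, and C7 is bonded to C3. On the right we have sulfur dioxide and an open chain: C10-C5, C9-C4 and C7-C3 each rise to a double bond, and C5-C9 and C4-C7 each drop to a single bond.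

The forecaster reasoned that the aryl group on C7 should stabilize radical-like or allylic character building at C3, but this is probably mistaken: C7 is the middle carbon of that allyl unit, where an aryl group gives little stabilization. The forecaster expected C3-S2 to loosen a little ahead of C10-S2, and expected it to be the longer of the two at the transition state. Both bonds should be stretched beyond their single-bond length and should remain partly intact, and the triene should be only partly formed. That would place the transition state roughly midway along the path. The forecaster assumed a modest enthalpy change for losing sulfur dioxide, which would favour a central transition state over a late one. The forecaster argued that a flexible larger ring, a conjugated triene and carbon-sulfur bonds weakened by the sulfone group should all ease the step. The forecaster concluded with one figure for the barrier and one length for each breaking bond.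

Now we turn to the calculation, and we take the height of the climb before the geometry. What follows is enthalpy at ωB97M-V/def2-TZVP on geometries from B3LYP-D3(BJ)/def2-SVP in the gas phase wherever nothing else is named, with each barrier counted from the reactant at its lowest located minimum. The calculation arrives at a barrier in enthalpy above the reactant at its lowest located minimum at ωB97M-V/def2-TZVP//B3LYP-D3(BJ)/def2-SVP in the gas phase that comes to 36.0 kcal/mol. The blind forecast of 27.0 kcal/mol for the barrier in enthalpy above the reactant at its lowest located minimum at ωB97M-V/def2-TZVP//B3LYP-D3(BJ)/def2-SVP in the gas phase lies 9.0 kcal/mol under the calculated value.

Next we look at the two carbon-sulfur bonds on the board. We start from C10-S2 measuring 1.85 Å at the reactant end of the path, beside C3-S2 measuring 1.84 Å. The optimised saddle point has C10-S2 measuring 2.56 Å at the transition state. The forecast of 2.30 Å for C10-S2 is 0.26 Å shorter than the calculated value. The other carbon-sulfur bond stands at C3-S2 measuring 2.21 Å. The forecast of 2.45 Å for C3-S2 is 0.24 Å longer than the calculated value.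

Lengths alone leave us wanting a second yardstick, so we write one up: bond orders are Wiberg bond orders in the IAO basis and charges are IAO charges, at B3LYP-D3(BJ)/def2-SVP. The saddle point carries C10-S2 with a bond order of 0.18 at the transition state and C3-S2 with a bond order of 0.37. Along the carbon chain we then have C10-C5 with a bond order of 1.62, C9-C4 with a bond order of 1.55 and C7-C3 with a bond order of 1.39. The bonds drawn double in the ring carry C5-C9 with a bond order of 1.28 and C4-C7 with a bond order of 1.29.

Sulfur comes next, with 1.91 e on S2 at the reactant end of the path and then 1.46 e on S2 at the transition state. One methylene carbon shows -0.44 e on C10 at the reactant end of the path and then -0.29 e on C10 at the transition state. The other shows -0.44 e on C3 at the reactant end of the path and then -0.35 e on C3 at the transition state.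

How far have the two breaking bonds come on their way? C10-S2 has made 76% of its change in bond order, and C3-S2 has made 54% of its change in bond order. The forecast that C3-S2 would loosen ahead and be the longer bond does not hold: C10-S2 leads and is the longer. The two breaking bonds have made 65% of their change in bond order on average. The blind forecast that the transition state would be central does not hold: this is a late transition state.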